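I start with what is drawn. The dipole is `COC(=O)C[N+:4](=[CH2:8])[O-:6]`. C8 is a bare methylene end, double-bonded to N4. O6 sits on N4 and carries the negative charge. N4 carries the positive charge and a methylene arm that ends in the methyl ester. The alkene is `FC(F)(F)[CH:9]=[CH2:5]`. C9 bears the trifluoromethyl group. C5 is a bare methylene end.

Two bonds must form. C8 and O6 each need one alkene carbon, and that is the fork. With C9 at oxygen, C8-C5 and O6-C9 form: `COC(=O)C[N+:4](=[CH2:8])[O-:6].FC(F)(F)[CH:9]=[CH2:5]>>COC(=O)C[N:4]1[CH2:8][CH2:5][C@H:9](C(F)(F)F)[O:6]1`. With C9 at carbon, C8-C9 and O6-C5 form: `COC(=O)C[N+:4](=[CH2:8])[O-:6].FC(F)(F)[CH:9]=[CH2:5]>>COC(=O)C[N:4]1[CH2:8][C@H:9](C(F)(F)F)[CH2:5][O:6]1`. Either way C8-N4 and C5-C9 each drop to a single bond, and the product ring has five atoms. Each bond pattern also goes by two names, endo and exo. I count four paths: endo substituted carbon at oxygen, endo substituted carbon at carbon, exo substituted carbon at oxygen, exo substituted carbon at carbon.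

Now the order among the four. The forecaster reasoned that the carbon-carbon bond would form earlier and be the shorter of the two new bonds. The forecaster argued that C9 at oxygen would keep the trifluoromethyl group at the longer forming bond and would leave C5 to bond with C8. It thought that the nucleophilic oxygen would also prefer C9, which is probably mistaken, as the trifluoromethyl group tends to make C5 the electrophilic end of the alkene. The forecaster expected that both substituted carbon at carbon paths would have the higher barriers. The forecaster thought that endo would only add repulsion between the trifluoromethyl group and the ester arm on N4. The forecaster judged that exo would lie below endo in each pair and that the choice of carbon at oxygen would weigh heavier than endo against exo.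

The setting, unless another is named: electronic energy, ωB97M-V/def2-TZVP//B3LYP-D3(BJ)/def2-SVP, the gas phase, with a barrier measured from the separated molecules. The blind forecast that the barriers would rise in the order the exo substituted carbon at oxygen path, the endo substituted carbon at oxygen path, the exo substituted carbon at carbon path and the endo substituted carbon at carbon path stays open: the calculation does not settle it: in rising order of the barrier in electronic energy above the separated molecules at ωB97M-V/def2-TZVP//B3LYP-D3(BJ)/def2-SVP in the gas phase: the endo substituted carbon at carbon path, 7.6 kcal/mol, and the exo substituted carbon at carbon path, 8.1 kcal/mol, and the exo substituted carbon at oxygen path, 8.5 kcal/mol, and the endo substituted carbon at oxygen path, 8.6 kcal/mol, about the same.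

I go to the transition states next, one path at a time. The bond orders are of Wiberg's kind, in the IAO basis, at B3LYP-D3(BJ)/def2-SVP. The calculation has C8-C5 at 2.13 Å and O6-C9 at 2.16 Å at the transition state of the endo substituted carbon at oxygen path. C8-C5 has covered 41% of the way to its product bond order, and O6-C9 has covered 31% of the way to its product bond order.

I take the endo substituted carbon at carbon path now. Its optimised structure has C8-C9 at 2.23 Å and O6-C5 at 2.06 Å at the transition state of the endo substituted carbon at carbon path. C8-C9 has covered 35% of the way to its product bond order, and O6-C5 has covered 38% of the way to its product bond order. O6-C5 and C8-C9 are about equally far along at the transition state of the endo substituted carbon at carbon path.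

The exo substituted carbon at oxygen path comes next. Here I find C8-C5 at 2.16 Å and O6-C9 at 2.18 Å at the transition state of the exo substituted carbon at oxygen path. C8-C5 has covered 38% of the way to its product bond order, and O6-C9 has covered 30% of the way to its product bond order.

That leaves the exo substituted carbon at carbon path. Its saddle point shows C8-C9 at 2.24 Å and O6-C5 at 2.08 Å at the transition state of the exo substituted carbon at carbon path. C8-C9 has covered 35% of the way to its product bond order, and O6-C5 has covered 38% of the way to its product bond order. O6-C5 and C8-C9 are about equally far along at the transition state of the exo substituted carbon at carbon path. The guess that the carbon-carbon bond would be the shorter new bond does not hold in either substituted carbon at carbon path.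

I place all four on the path. The transition state is early in all four paths.

What about the products? I note a reaction energy on the endo substituted carbon at oxygen path of -38.0 kcal/mol in electronic energy between the separate, relaxed molecules of the two sides at ωB97M-V/def2-TZVP//B3LYP-D3(BJ)/def2-SVP in the gas phase. Beside it stands a reaction energy on the endo substituted carbon at carbon path of -38.9 kcal/mol in electronic energy between the separate, relaxed molecules of the two sides at ωB97M-V/def2-TZVP//B3LYP-D3(BJ)/def2-SVP in the gas phase. The exo partner of the first shows a reaction energy on the exo substituted carbon at oxygen path of -39.4 kcal/mol in electronic energy between the separate, relaxed molecules of the two sides at ωB97M-V/def2-TZVP//B3LYP-D3(BJ)/def2-SVP in the gas phase. The fourth path has a reaction energy on the exo substituted carbon at carbon path of -38.9 kcal/mol in electronic energy between the separate, relaxed molecules of the two sides at ωB97M-V/def2-TZVP//B3LYP-D3(BJ)/def2-SVP in the gas phase.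

Back to the barriers, gap by gap. The series spans a range of 1.1 kcal/mol between the lowest and the highest value of the barrier in electronic energy above the separated molecules at ωB97M-V/def2-TZVP//B3LYP-D3(BJ)/def2-SVP in the gas phase in the series. The barrier in electronic energy above the separated molecules at ωB97M-V/def2-TZVP//B3LYP-D3(BJ)/def2-SVP in the gas phase of the endo substituted carbon at oxygen path lies 1.1 kcal/mol above that of the endo substituted carbon at carbon path. Across the two bond patterns, the barrier in electronic energy above the separated molecules at ωB97M-V/def2-TZVP//B3LYP-D3(BJ)/def2-SVP in the gas phase of the exo substituted carbon at oxygen path and that of the endo substituted carbon at carbon path lie 0.9 kcal/mol apart, which counts as about the same. Within the carbon at carbon pair, the barrier in electronic energy above the separated molecules at ωB97M-V/def2-TZVP//B3LYP-D3(BJ)/def2-SVP in the gas phase of the exo substituted carbon at carbon path and that of the endo substituted carbon at carbon path lie 0.5 kcal/mol apart, which counts as about the same. The endo substituted carbon at carbon path and the exo substituted carbon at carbon path lie too close to name a winner.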